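`CC[N:7]=[N+:1]=[N-:9].c1cncc(C[C:3]#[CH:6])c1>>CC[n:7]1[n:1][n:9][c:3](Cc2cccnc2)[cH:6]1`

`CC[N:7]=[N+:1]=[N-:9].FC(F)(F)OC[C:3]#[CH:6]>>CC[n:7]1[n:1][n:9][c:3](COC(F)(F)F)[cH:6]1`

The pair shown is made of two reactions of a single class: each time, from left to right as drawn, a 1,3-dipolar cycloaddition of an azide to an alkyne.

Both members start from the same azide, ethyl azide, in which the nitrogen chain N7, N1, N9 carries the ethyl group on N7, with formal charges on N1 and N9. On the left-hand side of the 3-pyridyl member and of the trifluoromethoxy member, this azide is paired with a terminal alkyne whose triple bond joins C3 and C6. In each alkyne, C6 bears a hydrogen and C3 a methylene carbon. The right-hand side of each reaction is a single molecule with a five-membered ring of N7, N1, N9, C3 and C6. Two bonds are new there: N7-C6 and N9-C3. The triple bond C6-C3 is gone, with a ring bond between the same atoms in its place; the cumulated bonds N7-N1 and N1-N9 have become ring bonds, and the formal charges are gone. The changed group sits on the methylene carbon: a 3-pyridyl group in the 3-pyridyl member, and a trifluoromethoxy group, bound through its oxygen, in the trifluoromethoxy member. That methylene carbon stands between the group and C3 on both sides of each reaction, which places the group further off from the atoms whose bonds change.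

Right-hand side less left-hand side, taken between the separate, relaxed molecules of the two sides: that is either member's reaction energy; structures are not part of the comparison: reactants and products are those optimised at B3LYP-D3(BJ)/def2-SVP for both levels; lower means more negative or less positive, and a lower member is named only where the two differ by more than 1.0 kcal/mol; what is compared throughout is the electronic reaction energy in the gas phase. At B3LYP-D3(BJ)/def2-SVP the reaction energy of the 3-pyridyl member is -76.7 kcal/mol and that of the trifluoromethoxy member -78.8 kcal/mol; the trifluoromethoxy member's reaction energy is the lower of the two, by 2.1 kcal/mol. The reaction energies at ωB97M-V/def2-TZVP are -76.5 kcal/mol (the 3-pyridyl member) and -78.7 kcal/mol (the trifluoromethoxy member); the trifluoromethoxy member's reaction energy is the lower of the two, by 2.2 kcal/mol. Subtracting the 3-pyridyl member's reaction energy from the trifluoromethoxy member's gives the energy of a formal exchange: the trifluoromethoxy member's reaction forwards, the 3-pyridyl member's backwards. From B3LYP-D3(BJ)/def2-SVP to ωB97M-V/def2-TZVP, +0.2 kcal/mol is the shift of the 3-pyridyl member's reaction energy and +0.1 kcal/mol that of the trifluoromethoxy member's; the difference reads -2.1 kcal/mol at B3LYP-D3(BJ)/def2-SVP and -2.2 kcal/mol at ωB97M-V/def2-TZVP and so changes by 0.1 kcal/mol. In this class, where 697 pairs of 504 reactions are counted, a pair's difference changes by a median of 0.4 kcal/mol, against 0.6 kcal/mol for a reaction energy alone, both as sizes; in eight pairs out of ten the change is 0.8 kcal/mol or less; a lower member can be named at B3LYP-D3(BJ)/def2-SVP in 438 pairs: at ωB97M-V/def2-TZVP the same member is lower in 398, the other in none, and the call is too close in 40; this pair was itself counted for the class. On a further pair from this class, the difference at B3LYP-D3(BJ)/def2-SVP is kept as the estimate at ωB97M-V/def2-TZVP, with 0.8 kcal/mol either way covering eight cases out of ten; the lower member stays the lower in 398 of 438 pairs that can be ranked; single reaction energies are shifted more, but less than twice as much: 0.6 kcal/mol against 0.4 kcal/mol in the median; the accuracy of either level is not what these counts test. The rule, applied to this pair, misses by 0.1 kcal/mol, within the 0.8 kcal/mol allowed; the trifluoromethoxy member stays the lower member, at B3LYP-D3(BJ)/def2-SVP and at ωB97M-V/def2-TZVP.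

How often such an estimate holds was counted on some computed cases of the class; for further cases it may hold less often.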